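The bonds to be made in `N#CC[C:6](COC/[CH:2]=[CH:4]/[CH:8]=[CH2:5])=[CH2:1]>>N#CC[C@@:6]12COC[C@H:2]1[CH:4]=[CH:8][CH2:5][CH2:1]2` are C5-C1 and C2-C6; what has to give way is one of the two links in each of the double bonds C1-C6, C4-C2 and C5-C8. In the reactant, C4 and C8 are joined by a single bond, and the chain C2, C4, C8, C5 is a diene with C5 as its methylene end. C6 and C1 make up an alkene whose methylene end is C1. C6 carries two further groups: a cyanomethyl group and an ether link. That link runs from C6 through a methylene, an oxygen atom and a second methylene to C2, so diene and alkene belong to one molecule and the reaction is an intramolecular Diels-Alder cycloaddition. Each end of the diene meets one end of the alkene: C5 bonds to C1, and C2 bonds to C6. C1-C6 drops to a single bond. C4-C2 and C5-C8 each drop to a single bond, and C8-C4 rises to a double bond. The carbons C1, C2, C4, C8, C5 and C6 then make up a six-membered ring, with its one double bond between C4 and C8. The ether link already joins C6 to C2, so C2-C6 closes a second ring as well, of five atoms: C2, C6, the two methylenes and the oxygen. The product is a fused bicycle in which a cyclohexene and a tetrahydrofuran share the bond between C2 and C6. In it C6 is a quaternary carbon, bonded to C1, C2, a ring methylene and the cyanomethyl group, while C2 keeps one hydrogen. The cyano group is carried through unchanged. Neither structure bears a formal charge, and the step has one reactant and one product. How high is the barrier to this ring closure?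

Each number in a solvent rests on single points at the gas-phase geometries, in electronic energy at B3LYP-D3(BJ)/def2-SVP, and is set against the gas phase; the barrier is counted from the minimum at the reactant end of the path; up to 0.5 kcal/mol counts as about the same. For the ring closure the calculation gives a barrier of 17.9 kcal/mol in the gas phase. The conductor-like model lowers the barrier by 0.4 kcal/mol in acetonitrile and lowers it by 0.2 kcal/mol in toluene: both count as about the same as in the gas phase. SMD lowers the barrier by 0.7 kcal/mol in acetonitrile and lowers it by 0.4 kcal/mol in toluene: the second counts as about the same as in the gas phase. Which of the two continuum models is used, the conductor-like one or SMD, moves the barrier by no more than 0.5 kcal/mol for either solvent. By charge is meant the IAO charge. As drawn, the labelled atoms are the four diene carbons C2, C4, C8 and C5 and the two alkene carbons C6 and C1: C5-C1 and C2-C6 form there, C1-C6, C4-C2 and C5-C8 drop to single bonds, and C8-C4 rises to a double bond. Signs aside, the labelled atoms bear about as much charge at the transition state as at the reactant end of the path. Of every 100 steps computed alike whose labelled atoms bear about as much charge, signs aside, at the transition state, acetonitrile in the conductor-like model lowers the barrier in 51, leaves it about the same in 33 and raises it in 16: this step is one of the 33 with about the same barrier; in SMD acetonitrile lowers this step's barrier.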